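Start with what the drawing shows. The open chain `C/[N:8]=[C:1](N)/[C:7](O)=[CH:4]\C` has four reacting atoms in a row: N8, C1, C7 and C4. N8 carries a methyl group and is drawn with a double bond to C1. C1 bears an amino group. C7 bears a hydroxyl group and is drawn with a double bond to C4, and C4 carries a methyl group and one hydrogen. The product `C[N:8]1[C:1](N)=[C:7](O)[C@@H:4]1C` is a ring of four atoms. To get there, C4-N8 forms, C7-C4 drops to a single bond, C1-C7 rises to a double bond, and C1-N8 drops to a single bond. No bond is broken outright, and C4 becomes a stereocentre.

What would one expect from the structures alone? The forecaster reasoned that the open chain enjoys conjugation helped by the amino and hydroxyl groups, and that the small ring should give this up. It therefore expected an energetically costly closure. The forecaster thought that the two heteroatom groups would polarise the chain ends and so should take something off the cost. The forecaster argued that a costly closure should have a transition state resembling the product. The forecaster held that one new bond with a shifting pi system would leave no room for an intermediate, so the path should run smoothly through one transition state.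

Now follow the calculated path, keeping an eye on the distance between the two chain ends. Two conventions are needed here: barriers are counted from the minimum at the reactant end of the path; unless something else is named they are given in electronic energy, in the gas phase, at B3LYP-D3(BJ)/def2-SVP, and by bond order is meant the Wiberg bond order in the IAO basis. At the reactant end of the bond-changing stretch the thing to check is how close the ends already stand: at 4% of the stretch of the path in which the bonds change the electronic energy at B3LYP-D3(BJ)/def2-SVP in the gas phase is 33.6 kcal/mol above the minimum at the reactant end of the path, with C4-N8 at 2.44 Å (bond order 0.11).

Next, how high is the top? The calculation gives a barrier of 54.6 kcal/mol in electronic energy above the minimum at the reactant end of the path at B3LYP-D3(BJ)/def2-SVP in the gas phase. A second functional on the same geometries gives a barrier of 54.5 kcal/mol in electronic energy above the minimum at the reactant end of the path at ωB97M-V/def2-TZVP//B3LYP-D3(BJ)/def2-SVP in the gas phase. On the height: the blind forecast of 38.0 kcal/mol for the barrier in electronic energy above the minimum at the reactant end of the path at B3LYP-D3(BJ)/def2-SVP in the gas phase came out 16.6 kcal/mol too low.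

Where on the path does that top sit? According to the calculation, the transition state lies at 54% of the stretch of the path in which the bonds change. For the new bond itself, C4-N8 is half changed at 51% of that stretch. On the position: the blind forecast that the transition state would be late does not hold: judged by how far the bond changes have come, the transition state is central.

Past the top, look at the ring bond as it settles toward its final length. Near the product end, at 99% of the stretch of the path in which the bonds change the electronic energy at B3LYP-D3(BJ)/def2-SVP in the gas phase is 37.1 kcal/mol above the minimum at the reactant end of the path, with C4-N8 at 1.61 Å (bond order 0.89).

That leaves the question of how the four bond changes are spread along the way. On the shape of the path: the blind forecast that the path would run in one stage holds: along the path the bonds change in one stage.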